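`[RhH2+:4]<-1<-2(<-[CH:2]([C@@H]3OC(c4ccccc4)=N[C@H]3CO)=[CH2:3]2)(<-[P:1](C)(CCC[P:6]1(C)C)C)<-[OH]C`

A: Both sides of the step keep the oxazoline ring, its phenyl group, its hydroxymethyl arm and the unnamed hydride on Rh4.

B: Here is the step: `[RhH2+:4]<-1<-2(<-[CH:2]([C@@H]3OC(c4ccccc4)=N[C@H]3CO)=[CH2:3]2)(<-[P:1](C)(CCC[P:6]1(C)C)C)<-[OH]C>>[RhH+:4]<-1([C@@H:2]([CH3:3])[C@H]2[C@@H](N=C(c3ccccc3)O2)CO)(<-[OH]C)<-[P:6](C)(CCC[P:1]1(C)C)C`

A: How does the drawing read?

B: Arrows in the drawing mark ligand atoms that lend electrons to the metal, and neighbouring carbons with arrows are held side-on as one unit.

A: What sits on the metal?

B: In the starting complex Rh4 carries bis(dimethylphosphino)propane and methanol. Beside them sit the side-on alkene C2-C3, H4 and the unnamed hydride. The complex is a singly charged cation, taken without a counterion.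

A: What kind of event is this?

B: In kind, the step is an insertion of an alkene into one rhodium-hydrogen bond of a cationic dihydride.

A: Where do the figures come from?

B: Both geometries and energies stem from a neural network potential named OrbMol v2.

A: The forecaster saw the structures, the kind of step and a remark on the starting form, and no number. The forecaster took the start for a crowded, saturated cationic centre, whose hydrides were strongly pushed by their partners and whose positive charge made the alkene a good acceptor, and judged that little reorganisation stood in the way, which pointed to a small barrier. The oxazoline substituent on C2 added some strain and a mild polarisation, yet delivery to the unsubstituted C3 was the easier direction, so the penalty seemed modest. The product looked like an unsaturated alkyl hydride, giving up the side-on alkene but gaining a carbon-hydrogen bond and a metal-carbon bond, with the open site partly soothed by an agostic contact or by shifts of the methanol and the phosphines. With no new donor formally bound, the forecaster judged the downhill drive moderate. A low barrier and a downhill step implied an early saddle point, with H4 still near Rh4 and only a little stretched while already leaning toward C3.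

B: What refined the energies?

A: OrbMol v2 imitates ωB97M-V/def2-TZVPD, and a small network trained at that level on similar steps corrected its electronic energies.

B: Where is the zero, and what does the path cross?

A: Barriers count from the starting form, as gas-phase electronic energy. The path crosses a saddle point 3.0 kcal/mol above the start. One starting conformer underlies the barrier. For the barrier the guess was 6.0 kcal/mol, 3.0 kcal/mol too high. The alkene starts lined up with the bond from Rh4 to H4, so no turn is in the barrier.

B: And the end of the path?

A: Counted from the start, the final form is 3.4 kcal/mol lower. The guess for the end minus the start, -12.0 kcal/mol, turned out 8.6 kcal/mol too low. In one direction, forward or back, the barrier lies near the method's error.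

B: Which bonds carry the change?

A: C3-H4 forms while Rh4-H4 and Rh4-C3 turn into an agostic contact. At the end H4 and C3 are held by Rh4 in an agostic contact that is not drawn.

B: How does H4 travel?

A: Rh4-H4 passes from 1.58 Å through 1.62 Å in the transition state to 1.87 Å. On Rh4-H4 in the transition state the forecaster said 1.68 Å, which is 0.06 Å too long. No length is given for C3-H4 at the saddle point, where the method is less certain. C3-H4 is 1.18 Å in the second minimum.

B: And the carbons?

A: In the first minimum Rh4-C3 is 2.26 Å, at the saddle point 2.24 Å, in the second minimum 2.33 Å. Rh4-C2 is 2.15 Å at the transition state and 2.06 Å in the second minimum. At the transition state C2-C3 comes to 1.42 Å; it is 1.38 Å in the first minimum and 1.50 Å in the second minimum. The angle C2-Rh4-H4 reads about 85° at the saddle point, against about 100° in the first minimum and 69° in the second minimum.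

B: What do the phosphorus atoms do?

A: Rh4-P6 comes to 2.32 Å at the saddle point, against 2.37 Å in the first minimum and 2.23 Å in the second minimum. At the transition state Rh4-P1 stands at 2.30 Å; it is 2.27 Å in the first minimum and 2.35 Å in the second minimum.

B: What do the energies leave out?

A: Electronic energies hold no zero-point energy, while a hydrogen moves in this step. Forms with the ligands rearranged were not computed.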